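Notes to self on this step: `Fc1c(F)c(F)c([C:7]#[N+:5][CH2-:8])c(F)c1F.CCC[C:3]#[N:1]>>CCC[C:3]1=[N:1][CH2:8][N:5]=[C:7]1c1c(F)c(F)c(F)c(F)c1F`.

Groups first. C7 carries a pentafluorophenyl ring and C3 a propyl chain. C8 is a methylene end with a formal negative charge, and N5, with a formal positive charge, sits between C7 and C8. N1 is the end atom of the cyano group, triple-bonded to C3. Partner A is `[CH2-:8][N+:5]#[C:7]c1c(F)c(F)c(F)c(F)c1F`, which bears N5, C7 and C8, and partner B is `CCC[C:3]#[N:1]`, which bears N1 and C3. As drawn, from left to right, this step is a 1,3-dipolar cycloaddition of a nitrile ylide to a cyano group.

Now the bookkeeping. Two bonds form, C7-C3 and C8-N1, and none breaks as drawn. C3-N1 and C7-N5 each drop to a double bond. The product holds a five-membered ring. That leaves the open questions. How far apart are the reacting ends at the transition state? Has one new bond come further than the other? Where does charge shift? What does it cost to bend each partner into shape, how high is the barrier, and where does the step end?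

Geometry first: the transition state has lengths of 2.29 Å for C7-C3 and 2.27 Å for C8-N1 at the transition state. For scale, the closed ring has C7-C3 at 1.50 Å at the product end of the path and C8-N1 at 1.45 Å. The bond orders are of Wiberg's kind, in the IAO basis and the charges are IAO charges, at B3LYP-D3(BJ)/def2-SVP. The new bonds at the transition state carry a C7-C3 bond order of 0.27 at the transition state and a C8-N1 bond order of 0.25. On average the two forming bonds stand at 25% of their change in bond order, and this is an early transition state. At the transition state, C7-C3 and C8-N1 are about equally far along, with a synchronicity of 0.95 at the transition state. The path runs in one stage. Two of the bonds already in place around the reacting atoms stand at a C3-N1 bond order of 2.59 at the transition state and a C8-N5 bond order of 1.53.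

Next, the charges on the two atoms of the new nitrogen bond. For the methylene end, the calculation has C8 with a charge of -0.25 e at the reactant end of the path and C8 with a charge of -0.11 e at the transition state. Its nitrogen partner shows N1 with a charge of -0.26 e at the reactant end of the path and N1 with a charge of -0.31 e at the transition state.

On to energies. Unless the sentence names something else, read every energy as electronic energy at PBE0-D3(BJ)/def2-TZVP on geometries from B3LYP-D3(BJ)/def2-SVP in the gas phase and every barrier as measured from the complex of the two partners. The climb comes out as an 11.2 kcal/mol barrier at PBE0-D3(BJ)/def2-TZVP//B3LYP-D3(BJ)/def2-SVP in the gas phase, in electronic energy, above the complex of the two partners.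

Which partner pays the bigger bill for bending? The electronic distortion energy of partner A at B3LYP-D3(BJ)/def2-SVP in the gas phase, 14.3 kcal/mol, is larger than that of partner B, 7.0 kcal/mol. Setting those costs against the attraction between the bent partners, the 14.3 kcal/mol of electronic energy to distort partner A, the 7.0 kcal/mol of electronic energy to distort partner B and the electronic interaction energy of -16.3 kcal/mol between them add up to the barrier of 5.0 kcal/mol in electronic energy above the separated molecules at B3LYP-D3(BJ)/def2-SVP in the gas phase.

The step ends with a -59.3 kcal/mol reaction energy at PBE0-D3(BJ)/def2-TZVP//B3LYP-D3(BJ)/def2-SVP in the gas phase, in electronic energy, between the minima at the two ends of the path.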